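Begin with the two molecules still apart, every bond as drawn. One is `CC(=O)[CH:6]=[N+:2]=[N-:7]`: an acetyl group sits on C6, C6 is doubly bonded to N2, and N2 carries the terminal N7. The other is `C/[CH:5]=[CH:4]/[N+](=O)[O-]`: C5 bears a methyl group, C4 bears the nitro group, and a double bond joins them. The product is `CC(=O)[C@@H:6]1[N:2]=[N:7][C@@H:5](C)[C@@H:4]1[N+](=O)[O-]`, a ring of five atoms made up of C6, N2, N7, C5 and C4.

What has to happen can be read from these drawings. C6-C4 forms and N7-C5 forms. C6-N2 drops to a single bond, and C4-C5 drops to a single bond as well. At the saddle point the reacting atoms form a ring of five atoms, with the carbonyl of the acetyl group turned s-trans to the C6-N2 bond.

A sceptic wants more than a list of bonds. How much does the passage cost? Where on the path does the top of the climb lie? Do the bond changes come in one go or in separate stages? How long are the two new contacts at a given height on the climb?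

Before any number can be trusted, its meaning must be fixed. For the energies: unless something else is named, an energy here is an electronic energy at B3LYP-D3(BJ)/def2-SVP in the gas phase, and a barrier is counted from the complex of the two partners. For the bonds: by bond order is meant the Wiberg bond order in the IAO basis.

Now walk the path from the reactant end, and look at the two gaps that are to close, each with its length and its bond order. On the way up, at 26% of the stretch of the path in which the bonds change the electronic energy at B3LYP-D3(BJ)/def2-SVP in the gas phase is 17.2 kcal/mol above the complex of the two partners, with C6-C4 at 2.45 Å (bond order 0.15), N7-C5 at 2.27 Å (0.18).

The next thing to know is where the summit stands. The calculation finds that the transition state comes at 46% of the stretch of the path in which the bonds change. Is that an early or a late position? Here judged by how far the bond changes have come, the transition state is early. Each of the two new bonds also has a midpoint of its own: C6-C4 is half changed at 57% of the stretch of the path in which the bonds change, and N7-C5 is half changed at 53% of that stretch. As for the number of stages, along the path the bonds change in one stage.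

Then cross to the far side of the summit and look at the same two contacts again, along with the energy that goes with them. On the product side, at 76% of the stretch of the path in which the bonds change the electronic energy at B3LYP-D3(BJ)/def2-SVP in the gas phase is 8.9 kcal/mol above the complex of the two partners, with C6-C4 at 1.91 Å (bond order 0.73), N7-C5 at 1.78 Å (0.76).

What remains is the price of the summit itself, and how it stands when a second method is applied to the same geometry. The path's own top corresponds to a barrier of 21.3 kcal/mol in electronic energy above the complex of the two partners at B3LYP-D3(BJ)/def2-SVP in the gas phase. Re-evaluating the energy yields a barrier of 22.7 kcal/mol in electronic energy above the complex of the two partners at ωB97M-V/def2-TZVP//B3LYP-D3(BJ)/def2-SVP in the gas phase.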